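I start with what is drawn. The reactant is `C/[CH:8]=[C:6](/N)[CH:4](N)[CH2:3][OH:2]`. O2 carries H2 and sits on the methylene carbon C3. C3 is bonded to C4, and C4 bears an amino group. C4 is bonded to C6, which bears a second amino group and is doubly bonded to C8. C8 carries a methyl group and one hydrogen.

Now the products: `C[CH2:8]/[C:6](N)=[CH:4]/N` and `[O:2]=[CH2:3]`. I compare atom by atom. H2 ends up on C8, so C8-H2 forms. O2-H2 breaks. C4-C3 breaks, and that releases C3 and O2 as a molecule of their own. C3-O2 rises to a double bond. C4-C6 rises to a double bond. C6-C8 drops to a single bond. One bond forms and two break.

I trace the reacting atoms: H2, O2, C3, C4, C6, C8, and back to H2. At the saddle point these atoms form a ring of six.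

That is the step. Now the energies. I fix the convention once: the level is B3LYP-D3(BJ)/def2-SVP in the gas phase and the energies are given in electronic energy, unless something else is named; a barrier is counted from the minimum at the reactant end of the path.

How high is the barrier at the level of the geometry itself? What does the step cost or return between its two end minima? And what do the other levels give, as single points on the saddle point and on the minima on both sides of it?

I take the geometry's own level to begin with. The calculation finds a barrier in electronic energy above the minimum at the reactant end of the path at B3LYP-D3(BJ)/def2-SVP in the gas phase that comes to 27.1 kcal/mol. Between the ends of the path it has an 11.4 kcal/mol reaction energy in electronic energy between the minima at the two ends of the path at B3LYP-D3(BJ)/def2-SVP in the gas phase.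

Next I take the level whose name lacks only the dispersion term. For the saddle point I get a barrier in electronic energy above the minimum at the reactant end of the path at B3LYP/def2-SVP//B3LYP-D3(BJ)/def2-SVP in the gas phase that comes to 27.2 kcal/mol. As for the shift, going from B3LYP-D3(BJ)/def2-SVP to B3LYP/def2-SVP//B3LYP-D3(BJ)/def2-SVP, in electronic energy in the gas phase, moves the barrier, counted from the minimum at the reactant end of the path, by 0.1 kcal/mol, which counts as about the same. The two end minima are separated by an 11.2 kcal/mol reaction energy in electronic energy between the minima at the two ends of the path at B3LYP/def2-SVP//B3LYP-D3(BJ)/def2-SVP in the gas phase.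

Then comes the level with the other name for both method and basis set. Here the computed result is a barrier in electronic energy above the minimum at the reactant end of the path at M06-2X/def2-TZVP//B3LYP-D3(BJ)/def2-SVP in the gas phase that comes to 33.8 kcal/mol. For the end minima this single point yields a 13.5 kcal/mol reaction energy in electronic energy between the minima at the two ends of the path at M06-2X/def2-TZVP//B3LYP-D3(BJ)/def2-SVP in the gas phase. Against the geometry's own level, going from B3LYP-D3(BJ)/def2-SVP to M06-2X/def2-TZVP//B3LYP-D3(BJ)/def2-SVP, in electronic energy in the gas phase, raises the barrier, counted from the minimum at the reactant end of the path, by 6.7 kcal/mol.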